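Question: which bonds change in each of the two computed steps that begin at `N[C:3](=O)[C:1](=O)[CH:8]1[CH2:2][CH2:4]1`, what does each saddle point look like, and how high is the energy profile of the chain as a whole?

Answer. C8-C1 breaks in the opening step, and it is the bond to find in the labelled drawing `N[C:3](=O)[C:1](=O)[CH:8]1[CH2:2][CH2:4]1`. It ties the ketone carbon C1 to the ring carbon C8. On its other side C1 carries the amide carbon C3, which bears the amino group and an oxygen of its own. The molecule holds a three-membered carbon ring. Its members are C8, which carries one hydrogen, and the two methylene carbons C2 and C4. What does the step do to this ring and to the group attached to it? In step 1 C2-C1 forms and C8-C1 and C2-C4 break.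

Carrying these changes into the drawing gives `C=CCC(=O)C(N)=O`, with labels `N[C:3](=O)[C:1](=O)[CH2:2][CH:8]=[CH2:4]`. In this product C1 is bonded to C2 and has no bond to C8. C2 is a methylene link between the ketone carbon and C8. In this product there is no bond between C2 and C4. The carbon ring has opened into a chain. C8-C4 rises to a double bond, with C4 as the terminal methylene of the chain. The two carbonyl groups and the amino group are drawn alike on both sides of this step.

Now the saddle point. There the reacting atoms C1, C2, C4 and C8 form a ring of four atoms. How long are the three bonds that form or break? The optimised structure has C2-C1 at 1.55 Å and C8-C1 at 1.58 Å and C2-C4 at 2.11 Å at the saddle point of step 1. How much bonding does each pair hold? Charges are IAO charges and bond orders are Wiberg bond orders in the IAO basis, at B3LYP-D3(BJ)/def2-SVP on the data set's geometries. By this measure the calculation finds C2-C1 with a bond order of 0.83 at the saddle point of step 1, C8-C1 with a bond order of 0.77 and C2-C4 with a bond order of 0.41. The fourth pair of the ring appears as C8-C4 with a bond order of 1.42.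

How high does this saddle point stand? A barrier counts from the molecule before its step, optimised on its own, and stands, like every energy here, at B3LYP-D3/TZVP in the gas phase; all are electronic energies, without zero-point or thermal corrections. A trained classifier tied each saddle point to its reaction in the RGD1 data set, which reports no path followed from any of them at a DFT level; the energies, at B3LYP-D3/TZVP, are the set's own; bond orders and charges are ours, at B3LYP-D3(BJ)/def2-SVP on its geometries. The climb comes out as a barrier of 70.9 kcal/mol for step 1. Set side by side, the two sides give a reaction energy of -3.0 kcal/mol for step 1.

Labels run through the whole chain; which of several like atoms carries a label into the next step is our convention and no finding.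

The second step works on the open chain. In that molecule the amide carbon C3 is bonded to C1, C2 stands between C1 and C8, and C8 and C4 share the double bond. Which atoms find new partners? In step 2 C3-C4 and C1-C8 form and C3-C1 breaks. The result is `NC(=O)CC1CC1=O`, with labels `N[C:3](=O)[CH2:4][CH:8]1[C:1](=O)[CH2:2]1`. In this product the amide carbon C3 is bonded to C4 and has no bond to C1. C4, the terminal methylene of the double bond in the reactant, is a saturated methylene link between C3 and C8 in the product. C8-C4 drops to a single bond. C1-C8 is a new bond. A three-membered ring has closed, and the ketone carbon is one of its members. The other two members are C2 and C8. The amide group stands outside this ring, held to it by one methylene group.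

At the saddle point the reacting atoms C1, C3, C4 and C8 form a ring of four atoms here too. How long are the changing bonds? The geometry shows C3-C4 at 2.09 Å and C1-C8 at 1.61 Å and C3-C1 at 2.07 Å at the saddle point of step 2. The bond orders come as C3-C4 with a bond order of 0.40, C1-C8 with a bond order of 0.66 and C3-C1 with a bond order of 0.32. The fourth pair of the ring is found as C8-C4 with a bond order of 1.16.

For the height, the computed value is a barrier of 84.9 kcal/mol for step 2. The two sides give a reaction energy of 22.3 kcal/mol for step 2. Read in the other direction, there is a reverse barrier of 62.6 kcal/mol for step 2.

From the first structure to the last, by the labels: C2-C1 and C3-C4 are there at the end and were not at the start; C2-C4 and C3-C1 were there at the start and are not at the end; C8-C1 breaks and forms again on the way.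

What does the energy profile look like when the two steps are laid end to end? No number here says that a molecule would take this road. Each step stands in the data set as an entry of its own, and we have laid them end to end: one entry's product is the next entry's reactant, and its energies in the two entries agree within 0.05 kcal/mol. The chain then shows the saddle point of step 1 lying 70.9 kcal/mol above the starting molecule. Next comes the product of step 1 lying 3.0 kcal/mol below the starting molecule. At that open-chain molecule, from the product of step 1 the way back is lower than the way on: 73.9 kcal/mol back over step 1's saddle point, 84.9 kcal/mol on over step 2's. For the closing structure, this chain ends 19.3 kcal/mol above the starting molecule. Among the saddle points, the saddle point of step 2, 81.9 kcal/mol above the starting molecule, is the highest point of this chain. On the two barriers: the largest barrier, 84.9 kcal/mol, is step 2's, and no rise to a later saddle point is larger: judged by electronic energy, step 2 is the slowest step of this chain. The bookkeeping reads as follows: step 2's barrier, 84.9 kcal/mol, is counted from the product of step 1, which lies 3.0 kcal/mol below the starting molecule: so the saddle point of step 2 lies 81.9 kcal/mol above the starting molecule.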